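What can anyone work out about this step from the drawn structures alone, and how near does that come to the calculation?

Let us begin with what the forecaster could see, and what not. It saw the structures, the bonds that change, the level of theory and the medium, and it saw no number of the calculation. You can stand where it stood. The step as drawn runs `COC(=O)[C:2]1=[CH:4][C@H:1]2C[C@@H](C(F)(F)C(F)(F)F)[C@@H:5]1[O:6][C:3]2=O>>COC(=O)[C:2]1=[CH:5][C@H](C(F)(F)C(F)(F)F)C[CH:1]=[CH:4]1.O=[C:3]=[O:6]`. The step drawn here, read from left to right, is a retro-Diels-Alder loss of carbon dioxide from the bicyclic adduct of a 2-pyrone and an alkene.

Read the left side slowly. The six-membered carbon ring holds C1, C4, C2, C5 and two further carbons, a methylene and the carbon that bears the pentafluoroethyl group. That substituted carbon stands next to C5. The ester group sits on C2, and C2 is double-bonded to C4. A lactone bridge spans C1 and C5: C3 carries the carbonyl oxygen and is joined to C1, and O6 links C3 to C5.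

Two bonds break, C1-C3 and C5-O6, and the bridge leaves as carbon dioxide. In the ring, C1-C4 rises to a double bond, C2-C5 rises to a double bond and C4-C2 drops to a single bond. O6-C3 rises to a double bond in the carbon dioxide. What remains is a six-membered ring with two double bonds, and the ester group stays on C2.

The forecaster reasoned that the barrier would be the cost of stretching two sigma bonds with the new pi bonds only partly formed. It reasoned that conjugation of the new diene with the ester group would lower that cost a little. The forecaster thought that the carbon-oxygen bond at C5 should stretch the more readily, as the weaker and more polar of the two. It thought that a carbon-carbon bond would lengthen less readily. The forecaster expected the transition state to sit in the middle of the path, with both bonds partly broken and the diene partly formed. It guessed a figure for the barrier and one for each of the two lengths.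

Now the energy. The level is ωB97M-V/def2-TZVP//B3LYP-D3(BJ)/def2-SVP in the gas phase and the energies are given in electronic energy, unless something else is named; a barrier is counted from the minimum at the reactant end of the path. The path runs in one stage. The step has a 39.0 kcal/mol barrier in electronic energy above the minimum at the reactant end of the path at ωB97M-V/def2-TZVP//B3LYP-D3(BJ)/def2-SVP in the gas phase. The blind forecast of 31.0 kcal/mol for the barrier in electronic energy above the minimum at the reactant end of the path at ωB97M-V/def2-TZVP//B3LYP-D3(BJ)/def2-SVP in the gas phase lies 8.0 kcal/mol under the calculated value. For the whole step the calculation has a reaction energy in electronic energy between the minima at the two ends of the path at ωB97M-V/def2-TZVP//B3LYP-D3(BJ)/def2-SVP in the gas phase that comes to -5.6 kcal/mol.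

Take the carbon-carbon bond of the bridge. The optimised structures have C1-C3 at 1.53 Å at the reactant end of the path and C1-C3 at 1.83 Å at the transition state. The forecast of 2.12 Å for C1-C3 is 0.29 Å longer than the calculated value.

Turn to the carbon-oxygen bond of the bridge, which comes out with C5-O6 at 1.45 Å at the reactant end of the path and C5-O6 at 2.13 Å at the transition state. The forecast of 2.22 Å for C5-O6 is 0.09 Å longer than the calculated value and counts as a hit.

That leaves the look of the transition state. Bond orders are Wiberg bond orders in the IAO basis and charges are IAO charges, at B3LYP-D3(BJ)/def2-SVP. The charges at the bridge oxygen come out as O6 with a charge of -0.34 e at the reactant end of the path and O6 with a charge of -0.43 e at the transition state. The ring and the departing bridge carry C1-C4 with a bond order of 1.32, C2-C5 with a bond order of 1.40 and O6-C3 with a bond order of 1.51. Between the two ring bonds lies C4-C2 with a bond order of 1.36.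

How far have the two breaking bonds come? The bond order of C5-O6 at the transition state, 0.29, is smaller than that of C1-C3, 0.54. C1-C3 stands at 42% of its change in bond order at the transition state, and C5-O6 stands at 69% of its change in bond order. As for the sequence, along the path C1-C3 lags behind C5-O6. On average the two breaking bonds stand at 55% of their change in bond order at the transition state. The blind forecast that the transition state would be central holds: the transition state is central.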